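We start where the forecaster started, with the drawing on the board and nothing else: `Cl[C:8]([CH:2]=[C:3]=[O:6])=[O:9].FC(F)(F)[C:7]#[CH:10]>>FC(F)(F)[c:7]1[c:3](=[O:6])[cH:2][c:8](Cl)[o:9][cH:10]1`. The forecaster thought that the ketene carbon C3 would be the atom most eager to bond. As drawn, from left to right, this step is a [4+2] cycloaddition of an alpha-oxoketene with an alkyne to a 4H-pyran-4-one. Partner A is `[O:6]=[C:3]=[CH:2][C:8](=[O:9])Cl`, which bears C2, C3, O6, C8 and O9, and partner B is `[CH:10]#[C:7]C(F)(F)F`, which bears C7 and C10. Reading the drawing, we see two new bonds close the six-membered ring, C3-C7 and O9-C10. O6 stays on C3 as the ring carbonyl, the chlorine stays on C8 next to the ring oxygen O9, and the trifluoromethyl group sits on C7 next to C3.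

From there the forecaster expected the carbon-carbon bond to run ahead of the carbon-oxygen bond at the transition state. The forecaster reasoned that the trifluoromethyl group would make the alkyne a poor nucleophile. The forecaster thought that the chlorine on C8 would lower the donor capacity of the oxygen end. Both partners should then be electron-poor, and that should weaken the orbital match and push the barrier up. The forecaster judged that an alkyne would be a stiffer, less polarizable two-atom fragment than an alkene. A large entropic penalty should come on top for bringing two molecules together. The forecaster concluded that all these costs would end up in the free energy barrier. C3-C7 should be partly formed at the transition state, while O9-C10 should remain long. The forecaster concluded that one bond would be well advanced and the other barely started; the forecaster judged the transition state to be central.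

Now we turn to the calculation, and we begin with the shape of the path. The path has a single stage. The optimised structure has C3-C7 measuring 2.13 Å at the transition state. The forecast of 2.05 Å for C3-C7 was 0.08 Å too short, which counts as a hit. On the oxygen side the same structure has O9-C10 measuring 2.11 Å. The forecast of 2.45 Å for O9-C10 was 0.34 Å too long. For scale we look at the other end of the path, with C3-C7 measuring 1.48 Å at the product end of the path and O9-C10 measuring 1.35 Å.

We need a yardstick for the bonds: by bond order is meant the Wiberg bond order in the IAO basis, by charge the IAO charge, at B3LYP-D3(BJ)/def2-SVP. How far have they come? The saddle point carries a C3-C7 bond order of 0.30 at the transition state and an O9-C10 bond order of 0.23. Inside partner A we write down a C8-C2 bond order of 1.26, a C2-C3 bond order of 1.40 and an O9-C8 bond order of 1.63. The remaining two entries on the board are a C10-C7 bond order of 2.45 and an O6-C3 bond order of 2.01. C3-C7 has covered 29% of the way to its product bond order, and O9-C10 has covered 20% of the way to its product bond order. The two forming bonds have made 25% of their change in bond order on average, with a synchronicity of 0.82 at the transition state. The blind forecast that the transition state would be central does not hold: this is an early transition state.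

Between the partners, partner B has given up 0.08 e of charge at the transition state, and partner A has taken up 0.08 e of charge at the transition state. Beside that we set the frontier orbitals: the gap from the HOMO of partner B to the LUMO of partner A at B3LYP-D3(BJ)/def2-SVP, 6.5 eV, is smaller than the gap from the HOMO of partner A to the LUMO of partner B at B3LYP-D3(BJ)/def2-SVP, 7.6 eV.

Now the energies. Unless something else is named, an energy here is a free energy (harmonic, 1 atm) at ωB97M-V/def2-TZVP on geometries from B3LYP-D3(BJ)/def2-SVP in the gas phase, and a barrier is counted from the separated molecules. Across the whole step the calculation gives a -31.3 kcal/mol reaction energy in free energy (harmonic, 1 atm) between the separate, relaxed molecules of the two sides at ωB97M-V/def2-TZVP//B3LYP-D3(BJ)/def2-SVP in the gas phase. We can also take the two partners apart at the saddle point: the 16.1 kcal/mol of electronic energy to distort partner A, the 13.1 kcal/mol of electronic energy to distort partner B and the electronic interaction energy of -11.4 kcal/mol between them add up to the barrier of 17.8 kcal/mol in electronic energy above the separated molecules at B3LYP-D3(BJ)/def2-SVP in the gas phase. Last we write up a barrier in free energy (harmonic, 1 atm) above the separated molecules at ωB97M-V/def2-TZVP//B3LYP-D3(BJ)/def2-SVP in the gas phase that comes to 37.9 kcal/mol. The blind forecast of 32.0 kcal/mol for the barrier in free energy (harmonic, 1 atm) above the separated molecules at ωB97M-V/def2-TZVP//B3LYP-D3(BJ)/def2-SVP in the gas phase was 5.9 kcal/mol too low.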